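Let us put both molecules on the board and read them as drawn. The diene `C1=CCC=C1` is a ring of five carbons; its labelled form is `C1[CH:4]=[CH:1][CH:9]=[CH:8]1`. C4 and C8 are the two ends of the diene, and each of them is bonded to the ring's one methylene carbon. C1 and C9 sit in the middle. The other molecule, `CO/[CH:7]=[CH:6]/C=O`, has a methoxy group on C7 and an aldehyde group on C6.

What has to happen to reach `CO[C@H:7]1[C@H:6](C=O)[C@@H:8]2[CH:9]=[CH:1][C@H:4]1C2`? C4-C7 forms and C8-C6 forms. C4-C1 and C9-C8 each drop to a single bond, C7-C6 drops to a single bond as well, and C1-C9 rises to a double bond. At the saddle point the reacting atoms form a ring of six, the diene is s-cis, and the approach we look at is endo.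

All the geometries we use were optimised at B3LYP-D3(BJ)/def2-SVP; the other levels are single points on them. Now the questions. How high is the barrier at the geometries' own level? What does each of the other levels make of the same saddle point? And what of the reaction energy?

A word on our conventions: unless something else is named, an energy here is an electronic energy at B3LYP-D3(BJ)/def2-SVP in the gas phase, and a barrier is counted from the separated molecules.

For the climb, we write that on the geometries optimised at B3LYP-D3(BJ)/def2-SVP, the saddle point's and those of the minima on both sides, the barrier in electronic energy above the separated molecules in the gas phase comes to 13.8 kcal/mol at B3LYP-D3(BJ)/def2-SVP, 15.1 kcal/mol at PBE0-D3(BJ)/def2-TZVP and 21.8 kcal/mol at ωB97X-D/def2-TZVP.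

Next the reaction energies, in the same order of levels. With the geometries' own level we get a reaction energy in electronic energy between the separate, relaxed molecules of the two sides at B3LYP-D3(BJ)/def2-SVP in the gas phase that comes to -17.7 kcal/mol. The next level yields a reaction energy in electronic energy between the separate, relaxed molecules of the two sides at PBE0-D3(BJ)/def2-TZVP//B3LYP-D3(BJ)/def2-SVP in the gas phase that comes to -21.5 kcal/mol. From the third level comes a reaction energy in electronic energy between the separate, relaxed molecules of the two sides at ωB97X-D/def2-TZVP//B3LYP-D3(BJ)/def2-SVP in the gas phase that comes to -18.6 kcal/mol.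

That leaves the shifts of the barrier against the level of the geometries. For the one, going from B3LYP-D3(BJ)/def2-SVP to PBE0-D3(BJ)/def2-TZVP//B3LYP-D3(BJ)/def2-SVP, in electronic energy in the gas phase, raises the barrier, counted from the separated molecules, by 1.3 kcal/mol. For the other, going from B3LYP-D3(BJ)/def2-SVP to ωB97X-D/def2-TZVP//B3LYP-D3(BJ)/def2-SVP, in electronic energy in the gas phase, raises the barrier, counted from the separated molecules, by 8.0 kcal/mol.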